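A: Start with the drawn reactant, `C[C:5](=O)[C:7](N)(N)C[C:2](N)=[O:8]`. C5 is a ketone carbon carrying a methyl group. Next to it sits C7, which bears two amino groups and a methylene link. That methylene leads to C2, the carbon of a primary amide, and O8 is the amide oxygen.

B: And the product?

A: `C[C:5](=O)[O:8][C@:2]1(N)C[C:7]1(N)N`. The acetyl group now hangs on O8 as an ester, and C2, the methylene carbon and C7 make a three-membered ring. C2 keeps its amino group, C7 keeps both of its own.

B: Then the changes can be listed. C5-O8 forms, C7-C2 forms, C7-C5 breaks. And C2-O8 drops to a single bond.

A: Yes. The reacting atoms C5, C7, C2 and O8 form a ring of four atoms at the saddle point.

B: What would one expect from the drawing alone?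

A: The forecaster reasoned that the amide oxygen is a fair nucleophile and the ketone carbon an electrophile, so that the bond from oxygen to the acyl carbon should start ahead of the others. It thought that the bond from the acyl carbon to the diamino carbon would weaken only once the acyl carbon had become pyramidal. The forecaster pictured oxygen attack and then carbon migration, so the path should run in two stages over a single saddle.

B: And the position of that saddle?

A: The forecaster argued that the product gives up amide conjugation and a ketone for an ester and a small ring, so the step should cost energy and the transition state should be late. For the same reasons it expected the barrier to be high.

B: Fine. Conventions, then the path.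

A: For all energies, the level is B3LYP-D3(BJ)/def2-SVP in the gas phase and the energies are given in electronic energy, unless something else is named; a barrier is counted from the minimum at the reactant end of the path. Also, bond orders are Wiberg bond orders in the IAO basis.

B: Take a point on the reactant side and look at the four reacting atoms.

A: In the calculation, at 25% of the stretch of the path in which the bonds change the electronic energy at B3LYP-D3(BJ)/def2-SVP in the gas phase is 48.3 kcal/mol above the minimum at the reactant end of the path, with C7-C2 at 2.21 Å (bond order 0.04), C5-O8 at 1.89 Å (0.25), C7-C5 at 1.95 Å (0.69).

B: Where is the top?

A: Along the computed path, the transition state comes at 54% of the stretch of the path in which the bonds change. The climb ends with a barrier in electronic energy above the minimum at the reactant end of the path at B3LYP-D3(BJ)/def2-SVP in the gas phase that comes to 70.8 kcal/mol. A single point on the same geometry yields a barrier in electronic energy above the minimum at the reactant end of the path at ωB97M-V/def2-TZVP//B3LYP-D3(BJ)/def2-SVP in the gas phase that comes to 74.6 kcal/mol.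

B: How do the three bonds stand relative to each other there?

A: C7-C5 and C5-O8 are about equally far along at the transition state. For the ring closure, C5-O8 is further along than C7-C2 at the transition state.

B: Now the product side. What remains of the old carbon-carbon bond, and how long is the ring bond?

A: Close to the end, at 98% of the stretch of the path in which the bonds change the electronic energy at B3LYP-D3(BJ)/def2-SVP in the gas phase is 50.0 kcal/mol above the minimum at the reactant end of the path, with C7-C2 at 1.60 Å (bond order 0.84), C5-O8 at 1.39 Å (0.97), C7-C5 at 2.72 Å (0.00).

B: Then the forecast, item by item. The height?

A: The blind forecast of 45.0 kcal/mol for the barrier in electronic energy above the minimum at the reactant end of the path at B3LYP-D3(BJ)/def2-SVP in the gas phase was 25.8 kcal/mol too low.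

B: What of the sequence of acyl transfer?

A: The blind forecast that C5-O8 would change before C7-C5 along the path stays open: the calculation does not settle it.

B: Location of the saddle.

A: On that point, the forecast that the transition state would be late does not hold: judged by how far the bond changes have come, the transition state is central.

B: And the number of stages?

A: The forecast that the path would run in two stages does not hold: the path runs in one stage.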